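`O=C[C:4]1([CH:1]=[O:2])CC1`

A: Look at C4: it is a carbon of a three-membered ring and carries two formyl groups. C1 is the carbon of one of them, with H1 and O2 on it. The step as drawn is `O=C[C:4]1([CH:1]=[O:2])CC1>>[O+:2]#[C-:1].O=C[CH:4]1CC1`.

B: What has to change?

A: On the right, C1 and O2 stand alone as `[C-:1]#[O+:2]`, and `O=C[CH:4]1CC1` keeps the ring and the other formyl group. C4-C1 breaks, C1-H1 breaks, and C4-H1 forms, all in the same step. C1-O2 is drawn double on the left and triple on the right.

B: And the saddle point?

A: There C4, C1 and H1 form a ring of three atoms, and C1-O2 lies outside it. That structure and the minima on both sides were optimised at B3LYP-D3(BJ)/def2-SVP in the gas phase. Every other level here is a single point on those structures.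

B: How far does the barrier differ from level to level, and in which direction?

A: Unless something else is named, an energy here is an electronic energy at B3LYP-D3(BJ)/def2-SVP in the gas phase, and a barrier is counted from the minimum at the reactant end of the path. For this step, in electronic energy in the gas phase, the change from B3LYP-D3(BJ)/def2-SVP to B3LYP/def2-SVP//B3LYP-D3(BJ)/def2-SVP moves the barrier, counted from the minimum at the reactant end of the path, by 0.1 kcal/mol, which counts as about the same.

B: And ωB97M-V/def2-TZVP?

A: Here, in electronic energy in the gas phase, the change from B3LYP-D3(BJ)/def2-SVP to ωB97M-V/def2-TZVP//B3LYP-D3(BJ)/def2-SVP raises the barrier, counted from the minimum at the reactant end of the path, by 4.4 kcal/mol.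

B: What are the barriers themselves, in the same order?

A: For this saddle point, keeping the structures of the saddle point and of the minima on both sides as B3LYP-D3(BJ)/def2-SVP gave them, the barrier in electronic energy above the minimum at the reactant end of the path in the gas phase is 82.5 kcal/mol at B3LYP-D3(BJ)/def2-SVP, 82.7 kcal/mol at B3LYP/def2-SVP and 86.9 kcal/mol at ωB97M-V/def2-TZVP.

B: And the reaction energy over the same three levels?

A: The step comes with a reaction energy in electronic energy between the minima at the two ends of the path at B3LYP-D3(BJ)/def2-SVP in the gas phase that comes to 9.2 kcal/mol. Next stands a reaction energy in electronic energy between the minima at the two ends of the path at B3LYP/def2-SVP//B3LYP-D3(BJ)/def2-SVP in the gas phase that comes to 7.1 kcal/mol. Then comes a reaction energy in electronic energy between the minima at the two ends of the path at ωB97M-V/def2-TZVP//B3LYP-D3(BJ)/def2-SVP in the gas phase that comes to 2.3 kcal/mol.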